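Note to self, look at what hangs on the reacting atoms in `C/[C:4](=[CH:8]/[C:9](c1ccoc1)=[O:7])[O:2][SiH:5](C)C>>C[C:4](/[CH:8]=[C:9](/c1ccoc1)[O:7][SiH:5](C)C)=[O:2]`: C4 carries a methyl group, C8 one hydrogen, C9 a furan ring, and Si5 one hydrogen and two methyl groups. As drawn, from left to right, this step is a 1,5-shift of a silyl group between the two oxygens of a silyl enol ether of a 1,3-dicarbonyl compound.

Now the reactant, atom by atom. C4 and C8 are joined by a double bond, and C4 also bears O2, which links it to Si5. That makes C4 the enol carbon and O2 the ether oxygen of the silyl enol ether. C9 is a ketone carbon: O7 is doubly bonded to it and bears nothing else. The furan ring has five ring atoms, and C9 is attached to a ring carbon one atom removed from the carbon next to the ring oxygen. Across the C4-C8 double bond, O2 and C9 stand cis as drawn.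

The silyl group has to pass from one oxygen to the other. O7-Si5 forms and O2-Si5 breaks. In the chain between the two oxygens, C4-O2 rises to a double bond and C9-C8 rises to a double bond, while O7-C9 drops to a single bond and C8-C4 drops to a single bond. The furan ring and the methyl group on C4 have no bond on that list, and Si5 keeps its hydrogen and both methyl groups.

In the product, C4 is a ketone carbon bearing the methyl group, and C9 bears the furan ring and the silylated O7. Across the new C8-C9 double bond, C4 and O7 stand cis as drawn.

Counted from the reactant at its lowest located minimum: electronic energies, gas phase, geometries from B3LYP-D3(BJ)/def2-SVP throughout. The barrier of this step: 6.4 kcal/mol at B3LYP/def2-SVP; 6.3 kcal/mol at B3LYP-D3(BJ)/def2-SVP; the move, -0.1 kcal/mol. The 49 steps of its class computed alike show -0.3 kcal/mol in the median for that change, eight of ten between -0.8 kcal/mol and +0.5 kcal/mol: this step lies inside that span. The class's median move, -0.3 kcal/mol, is small: what counts on a next step of this class computed alike is the allowance: the barrier at B3LYP/def2-SVP with the median added came within 0.8 kcal/mol of the barrier at B3LYP-D3(BJ)/def2-SVP in eight of ten or more of these steps. Tried on this step: 6.1 kcal/mol expected, 6.3 kcal/mol found at B3LYP-D3(BJ)/def2-SVP: off by 0.2 kcal/mol, inside the allowance.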